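Which bonds have to be made and broken between the labelled atoms of `Fc1cc(F)cc([C:9](=[O:5])[N-:7][N+:2]#[C:6]c2ccccc2)c1>>Fc1cc(F)cc(-[c:9]2[o:5][c:6](-c3ccccc3)[n:2][n:7]2)c1`?

As drawn, from left to right, this step is a ring closure of an N-acyl nitrile imine to a 1,3,4-oxadiazole.

One bond is made: C6-O5, between the carbonyl oxygen and the carbon at the other end of the chain. As drawn, no bond is broken. Three bonds change their order. C9-O5, a double bond in the reactant, drops to a single bond. N7-C9, a single bond in the reactant, rises to a double bond. C6-N2, a triple bond in the reactant, ends as a double bond in the product, written with localised bonds.

What is the reactant? It is an open chain with two formal charges. C9 is the carbonyl carbon, doubly bonded to O5 and singly bonded to N7. N7 bears the negative charge and is joined to N2. N2 bears the positive charge and is triply bonded to C6.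

What sits at the reacting atoms beyond the chain? C9 carries a phenyl ring with fluorine atoms at both meta positions. C6 carries an unsubstituted phenyl ring. O5, N7 and N2 carry no substituent.

What is new in the product? The new C6-O5 bond closes a five-membered ring of C9, O5, C6, N2 and N7, and the molecule is drawn with no formal charge on N7 or N2. C9 and C6 now each bear their aryl group as a substituent on that ring.

Gas phase, electronic energies, barriers from the reactant at its lowest located minimum; the geometries come from B3LYP-D3(BJ)/def2-SVP.

From M06-2X/def2-TZVP to ωB97M-V/def2-TZVP this step's barrier goes from 8.7 kcal/mol to 5.4 kcal/mol: by -3.3 kcal/mol.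

Over 49 steps of the class, computed alike, that change has a median of -3.3 kcal/mol; its middle eight tenths run from -3.6 kcal/mol to -3.2 kcal/mol: this step lies inside that span.

For a next step of this class computed alike: add the class's median to the barrier at M06-2X/def2-TZVP and allow for 0.3 kcal/mol: in eight of ten or more of these steps the sum lay that near the barrier at ωB97M-V/def2-TZVP.

For this step too the sum came within the allowance: 5.4 kcal/mol, 0.0 kcal/mol from its barrier at ωB97M-V/def2-TZVP; with nothing added the two barriers lie 3.3 kcal/mol apart; this step is one of the 49 steps counted.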